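`CC(=O)OC[C@:4]1(c2ccccc2)[CH2:9][C:7](=O)[O:6]1`

Look for the bonds C9-C7 and C4-O6 in this reaction: `CC(=O)OC[C@:4]1(c2ccccc2)[CH2:9][C:7](=O)[O:6]1>>CC(=O)OC[C:4](c1ccccc1)=[CH2:9].O=[C:7]=[O:6]`. The step drawn here, read from left to right, is a loss of carbon dioxide from a beta-lactone ([2+2] cycloreversion to an alkene).

What do you have on the left? One molecule, with a four-membered lactone ring. Go round that ring with me: C4 is bonded to O6, O6 to C7, C7 to C9, and C9 back to C4. What is attached to each of these atoms beyond the ring? C7 is a carbonyl carbon: besides O6 and C9 it bears a doubly bonded oxygen that has no label. O6 has no further substituent. C9 is a plain methylene with two hydrogens. C4 is a quaternary carbon: it has no hydrogen, and besides O6 and C9 it bears a phenyl group and a methylene linked through oxygen to an acetate ester. Four different groups stand on C4, and the drawing gives it a defined configuration.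

Which bonds change, then? C9-C7 breaks, and C4-O6 breaks. These two share no atom. The other two ring bonds remain and change their order: C9-C4 rises to a double bond, and O6-C7 rises to a double bond. Does any bond form between atoms that were unbonded on the left? No: all four changes lie within the ring as drawn.

What is new on the right? There are two molecules now. One is an alkene with C9 as its methylene end, and C4, still bearing the phenyl group and the ester-bearing methylene, is no longer a stereocentre. The other is carbon dioxide, in which C7 bears two doubly bonded oxygens, O6 and the unlabelled one. The phenyl group and the acetate ester appear on the right with every bond as drawn on the left.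

Both barriers count from the reactant at its lowest located minimum, at B3LYP-D3(BJ)/def2-SVP, with geometries and harmonic frequencies of that level, as an ideal gas at 298.15 K and 1 atm; in this class one molecule passes through the saddle point. A Gibbs free energy of activation adds to the electronic barrier the changes in zero-point energy, thermal enthalpy and, times minus the temperature, entropy. 33.9 kcal/mol in electronic energy, 30.3 kcal/mol in free energy: a correction of -3.6 kcal/mol. The entropy term alone comes to -1.5 kcal/mol: a single molecule keeps its translation and nearly all its rotation on the way to the saddle point. 170 reactions of the class are counted: their median correction is -2.9 kcal/mol, and four of five run from -3.4 kcal/mol to -2.3 kcal/mol; here it lies under that range. For a further reaction of the class: its electronic barrier less 2.9 kcal/mol, margin 0.6 kcal/mol: enough in at least four of five counted reactions. Here: 31.0 kcal/mol with the median correction, 30.3 kcal/mol by the calculation: 0.7 kcal/mol apart, outside the margin.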